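Which bonds have to be made and broken here, and between which atoms? You read that from the reaction as drawn: `N#CC[N:3]=[N+:2]=[N-:9].c1cc([C:4]#[CH:1])ccn1>>N#CC[n:3]1[n:2][n:9][cH:1][c:4]1-c1ccncc1`. The step drawn here, read from left to right, is a 1,3-dipolar cycloaddition of an azide to an alkyne. Two bonds form, N3-C4 and N9-C1, and no bond breaks. What sits on those four atoms? N3 is one end of a chain of three nitrogens, N3, N2 and N9, with a formal plus charge on N2 and a formal minus charge on N9. N3 carries a methylene group, and that methylene carries the cyano group. C4 is the inner carbon of the triple bond, joined to a pyridine ring at the carbon para to the ring nitrogen. C1 is the terminal carbon and bears a hydrogen. What do you get in the product? You get a five-membered ring of N3, N2, N9, C1 and C4, with its three nitrogens in a row. The methylene group on N3 and the pyridine ring on C4 stand on neighbouring ring atoms. N2-N9, drawn double in the azide, and C4-C1, drawn triple in the alkyne, are both ring bonds there. Barriers are heights above the separated molecules; one level serves throughout, B3LYP-D3(BJ)/def2-SVP, and the energies are electronic; no structure was relaxed in a solvent model: each such model acts on the gas-phase geometries as they are. In the gas phase this step's barrier is 11.5 kcal/mol; in a conductor-like polarizable continuum model of toluene it is 12.9 kcal/mol: a change of +1.4 kcal/mol. In the class as counted, 486 steps, the same change of medium shifts the barrier by +1.1 kcal/mol in the median, and by +0.6 kcal/mol to +1.7 kcal/mol in eight of ten; this step is one of the counted; it lies within that span. If a further step of this class is in question, its barrier in the gas phase plus 1.1 kcal/mol stands for the one in the conductor-like model of toluene, plus or minus 0.6 kcal/mol (so far does the span reach from its median); what the margin covers is the shift's spread among the counted steps, not a model's error; with 0.6 kcal/mol of margin on 1.1 kcal/mol, eight cases of ten share the sign of the shift, while its size runs from +0.6 kcal/mol to +1.7 kcal/mol. With this step's own numbers the rule reads 11.5 kcal/mol plus 1.1 kcal/mol, or 12.6 kcal/mol; the barrier computed in the conductor-like model of toluene is 12.9 kcal/mol; the two lie 0.3 kcal/mol apart, inside the margin; without the 1.1 kcal/mol of the rule the gap is 1.4 kcal/mol.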